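`[O:4]=[C:6]([C:5]#CC)[N:2]1[CH2:3][C@@H](c2cc(OC3CCCC3)c(OC)cc2)C[CH2:1]1`

The rings here are a pyrrolidine, a benzene and a cyclopentane. The pyrrolidine carries the benzene directly on the ring carbon bonded to C3, and an ether oxygen ties the cyclopentane to the benzene, with a methoxy group on the neighbouring benzene carbon. `[O:4]=[C:6]([C:5]#CC)[N:2]1[CH2:3][C@@H](c2cc(OC3CCCC3)c(OC)cc2)C[CH2:1]1` Nitrogen N2 belongs to the pyrrolidine and also bears the acyl group: C6 holds O4 as a carbonyl oxygen, and C5 begins a carbon-carbon triple bond that ends in a methyl group. What happens here is a turn around the bond from carbon to nitrogen in a tertiary amide. The turning part is C6-N2, with O4 and C5 riding on the carbon side and the ring carbons C1 and C3 on the nitrogen side. C3 is bonded to the stereocentre that bears the benzene ring, while C1 is bonded to a plain methylene. The origin of the geometries and energies is OrbMol v2 (a neural network potential). Which of C1 and C3 stands on the side of O4, and does that swap? What happens to C6-N2 on the way over, and does N2 keep its shape? Do C6-O4 and C6-C5 respond? What does the crossing cost? The side of O4 is held by C1 at the start and by C3 at the end. The torsion O4-C6-N2-C1 is about 0° at the start, 57° at the transition state and about 180° at the end. The torsion O4-C6-N2-C3 is about 180° at the start, -61° at the transition state and about 0° at the end. At the saddle point both groups on N2 lean toward O4, one on each face of the carbonyl plane. C6-N2 is 1.35 Å at the start, 1.43 Å at the transition state and 1.35 Å at the end. The sum of the three bond angles at N2 goes from 360° at the start to about 330° at the saddle point and to 360° at the end. C6-O4 stands at 1.21 Å in the transition structure, against 1.22 Å at the start and 1.22 Å at the end. C6-C5 passes from 1.46 Å at the start to 1.45 Å at the transition state and to 1.46 Å at the end. OrbMol v2 imitates ωB97M-V/def2-TZVPD. Now to the energy ledger. Gas-phase electronic energy is meant, counted from the first minimum, except where stated. The crossing takes a climb of 18.6 kcal/mol in electronic energy to the saddle point, with 19.3 kcal/mol as the free energy of activation at 298 K and one atmosphere (low modes treated after Grimme) beside it. The path began from a single starting conformer. The end lies at 0.2 kcal/mol in electronic energy against the start, which counts as level. The free energy of the step at 298 K comes to 0.0 kcal/mol. Just one of the two paths over the top was calculated.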